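`C[C:6](C)=[S+:4][O-:8].C[C:3]#[C:7]c1ccccc1F`

The bonds to make are C6-C3 and O8-C7, and the step as drawn is `C[C:6](C)=[S+:4][O-:8].C[C:3]#[C:7]c1ccccc1F>>C[C:6]1(C)[S:4][O:8][C:7](c2ccccc2F)=[C:3]1C`. No pair of atoms comes apart here. C6-S4 is drawn double in the sulfine and drops to a single bond in the product. C3-C7 is a triple bond in the alkyne and a double bond in the product.

As drawn, from left to right, this step is a 1,3-dipolar cycloaddition of a sulfine (a thiocarbonyl oxide) to an alkyne.

Reading the two partners: C6 carries two methyl groups and is double-bonded to S4, which has a formal plus charge, and O8 on sulfur has a formal minus charge. In the alkyne, C3 carries a methyl group and C7 the fluorinated benzene ring. C6, S4, O8, C7 and C3 make up the five-membered ring of the product. At the saddle point the reacting atoms form a ring of five atoms.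

Open questions for these notes: how high does the saddle point stand above the two separated molecules, and what number does each level of theory attach to that climb? What does each level say about the energy of the whole step?

The saddle point and the minima on both sides were optimised at B3LYP-D3(BJ)/def2-SVP, and every other level below is a single point on those geometries. The level is B3LYP-D3(BJ)/def2-SVP in the gas phase and the energies are given in electronic energy, unless something else is named; a barrier is counted from the separated molecules. On the optimised structures the step has a 16.1 kcal/mol barrier in electronic energy above the separated molecules at B3LYP-D3(BJ)/def2-SVP in the gas phase.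

Now the other levels, same structures each time. The next single point yields a 26.5 kcal/mol barrier in electronic energy above the separated molecules at B3LYP/def2-SVP//B3LYP-D3(BJ)/def2-SVP in the gas phase. A change of basis set brings a 15.6 kcal/mol barrier in electronic energy above the separated molecules at B3LYP-D3(BJ)/6-31G(d)//B3LYP-D3(BJ)/def2-SVP in the gas phase. A different functional and a different basis set at once give a 26.1 kcal/mol barrier in electronic energy above the separated molecules at ωB97M-V/def2-TZVP//B3LYP-D3(BJ)/def2-SVP in the gas phase.

Now the energy of the whole step, from the two partners to the ring product, in the same sequence of levels. The calculation starts from a -54.7 kcal/mol reaction energy in electronic energy between the separate, relaxed molecules of the two sides at B3LYP-D3(BJ)/def2-SVP in the gas phase. Next comes a -44.5 kcal/mol reaction energy in electronic energy between the separate, relaxed molecules of the two sides at B3LYP/def2-SVP//B3LYP-D3(BJ)/def2-SVP in the gas phase. The change of basis set brings a -53.9 kcal/mol reaction energy in electronic energy between the separate, relaxed molecules of the two sides at B3LYP-D3(BJ)/6-31G(d)//B3LYP-D3(BJ)/def2-SVP in the gas phase. The remaining single point has a -45.2 kcal/mol reaction energy in electronic energy between the separate, relaxed molecules of the two sides at ωB97M-V/def2-TZVP//B3LYP-D3(BJ)/def2-SVP in the gas phase.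

Back to the barrier, this time as shifts against the level of the geometries, taken in the same sequence. Going from B3LYP-D3(BJ)/def2-SVP to B3LYP/def2-SVP//B3LYP-D3(BJ)/def2-SVP, in electronic energy in the gas phase, raises the barrier, counted from the separated molecules, by 10.4 kcal/mol. Then, going from B3LYP-D3(BJ)/def2-SVP to B3LYP-D3(BJ)/6-31G(d)//B3LYP-D3(BJ)/def2-SVP, in electronic energy in the gas phase, moves the barrier, counted from the separated molecules, by 0.5 kcal/mol, which counts as about the same. And going from B3LYP-D3(BJ)/def2-SVP to ωB97M-V/def2-TZVP//B3LYP-D3(BJ)/def2-SVP, in electronic energy in the gas phase, raises the barrier, counted from the separated molecules, by 10.0 kcal/mol.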